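I look at the drawing before anything else. The dipole is `C=C/[CH:4]=[N+:6](/C)[O-:8]`. C4 carries the vinyl group and one hydrogen, and it is double-bonded to N6. N6 is the middle atom: it carries a methyl group, a formal positive charge and O8. O8 carries the formal negative charge. The alkene is `C[C:9](C(F)(F)F)=[CH2:5]`. C9 carries a methyl group and a trifluoromethyl group. C5 is a bare methylene end. So all the substitution on the alkene sits on C9.

Now the fork. C4 and O8 are the ends of the dipole. C5 and C9 are the ends of the alkene. Each end of the dipole must take one end of the alkene, and I see two ways to pair them.

One pairing: C4-C5 forms and O8-C9 forms. The substituted carbon lands at oxygen. As drawn, `C=C/[CH:4]=[N+:6](/C)[O-:8].C[C:9](C(F)(F)F)=[CH2:5]>>C=C[C@@H:4]1[N:6](C)[O:8][C@@:9](C)(C(F)(F)F)[CH2:5]1`.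

The other pairing: C4-C9 forms and O8-C5 forms. The substituted carbon lands at carbon. As drawn, `C=C/[CH:4]=[N+:6](/C)[O-:8].C[C:9](C(F)(F)F)=[CH2:5]>>C=C[C@H:4]1[N:6](C)[O:8][CH2:5][C@:9]1(C)C(F)(F)F`.

In both pairings C4-N6 drops to a single bond, and so does C5-C9. The reacting atoms form a ring of five atoms at the transition state. Each pairing splits again by name, exo or endo, with the alkene methyl as the reference group. That leaves four paths: the exo substituted carbon at oxygen path, the endo substituted carbon at carbon path, the exo substituted carbon at carbon path and the endo substituted carbon at oxygen path.

What would one expect from the structures alone? The forecaster reasoned that the pairing would matter above all. It mistook C4 for the nucleophilic end of the dipole, which in a nitrone is the oxygen. On that premise it expected that C4 would attack C5 as the electron-poor end of the alkene. The small O8 should close onto the substituted C9 with little penalty. The other pairing would press the vinyl group against the methyl and trifluoromethyl groups. The forecaster expected that both paths with the substituted carbon at carbon would lie clearly higher. Within each pairing the forecaster expected that exo would lie below endo. That gap should be smaller than the gap between pairings.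

Here the level is ωB97M-V/def2-TZVP//B3LYP-D3(BJ)/def2-SVP in the gas phase, energies are told in electronic energy and a barrier is measured from the separated molecules, save where something else is named.

Now the ordering of the four. The blind forecast that the barriers would rise in the order the exo substituted carbon at oxygen path, the endo substituted carbon at oxygen path, the exo substituted carbon at carbon path and the endo substituted carbon at carbon path holds as far as the calculation tells them apart: in rising order of the barrier in electronic energy above the separated molecules at ωB97M-V/def2-TZVP//B3LYP-D3(BJ)/def2-SVP in the gas phase: the exo substituted carbon at oxygen path, 13.2 kcal/mol; the exo substituted carbon at carbon path, 14.5 kcal/mol, and the endo substituted carbon at oxygen path, 14.8 kcal/mol, about the same; the endo substituted carbon at carbon path, 18.0 kcal/mol.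

I commit to that ordering and open the transition states. By bond order is meant the Wiberg bond order in the IAO basis, by charge the IAO charge, at B3LYP-D3(BJ)/def2-SVP. The transition state is central in all four paths.

I take the paths one at a time. On average the two forming bonds stand at 41% of their change in bond order at the transition state of the exo substituted carbon at oxygen path, and beside that stands a synchronicity of 0.92 at the transition state of the exo substituted carbon at oxygen path.

Next path. On average the two forming bonds stand at 44% of their change in bond order at the transition state of the endo substituted carbon at carbon path, and here I note a synchronicity of 0.89 at the transition state of the endo substituted carbon at carbon path.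

Next. On average the two forming bonds stand at 45% of their change in bond order at the transition state of the exo substituted carbon at carbon path, and I write down a synchronicity of 0.85 at the transition state of the exo substituted carbon at carbon path.

The last of the four. On average the two forming bonds stand at 41% of their change in bond order at the transition state of the endo substituted carbon at oxygen path, and with it comes a synchronicity of 0.94 at the transition state of the endo substituted carbon at oxygen path.

What charges do the two alkene carbons carry at these saddle points? I read C5 with a charge of -0.32 e at the transition state of the exo substituted carbon at oxygen path and C9 with a charge of 0.03 e. The partner path shows C5 with a charge of -0.32 e at the transition state of the endo substituted carbon at oxygen path and C9 with a charge of 0.03 e. Across the fork I find C9 with a charge of -0.11 e at the transition state of the exo substituted carbon at carbon path and C5 with a charge of -0.17 e. Its partner has C9 with a charge of -0.11 e at the transition state of the endo substituted carbon at carbon path and C5 with a charge of -0.18 e.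

Back to the barriers, pair by pair. The exo substituted carbon at oxygen path is favoured over the exo substituted carbon at carbon path, of the paths computed, and the barrier in electronic energy above the separated molecules at ωB97M-V/def2-TZVP//B3LYP-D3(BJ)/def2-SVP in the gas phase of the exo substituted carbon at carbon path lies 1.3 kcal/mol above that of the exo substituted carbon at oxygen path.

I stay at oxygen for the exo and endo pair. The barrier in electronic energy above the separated molecules at ωB97M-V/def2-TZVP//B3LYP-D3(BJ)/def2-SVP in the gas phase of the endo substituted carbon at oxygen path lies 1.6 kcal/mol above that of the exo substituted carbon at oxygen path.

One comparison remains. The barrier in electronic energy above the separated molecules at ωB97M-V/def2-TZVP//B3LYP-D3(BJ)/def2-SVP in the gas phase of the endo substituted carbon at carbon path lies 4.8 kcal/mol above that of the exo substituted carbon at oxygen path.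

Now I turn to the products. In rising order of the reaction energy in electronic energy between the separate, relaxed molecules of the two sides at ωB97M-V/def2-TZVP//B3LYP-D3(BJ)/def2-SVP in the gas phase: the exo substituted carbon at oxygen path, -33.2 kcal/mol, and the endo substituted carbon at oxygen path, -33.1 kcal/mol, about the same; the endo substituted carbon at carbon path, -29.2 kcal/mol; the exo substituted carbon at carbon path, -27.6 kcal/mol.

Does the reaction energy go along with the barrier here?

Among the four paths, in three of the four pairs that differ in both, the lower barrier in electronic energy above the separated molecules at ωB97M-V/def2-TZVP//B3LYP-D3(BJ)/def2-SVP in the gas phase goes with the lower reaction energy between the separate, relaxed molecules of the two sides, in the other one with the higher; in one further pair the barrier differs though the reaction energy does not.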